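Look with me at this step: `CO/[CH:5]=[CH:2]/CCC/[CH:1]=[CH:3]/[CH:7]=[CH:8]/Cl>>CO[C@@H:5]1[C@H:2]2CCC[C@H:1]2[CH:3]=[CH:7][C@H:8]1Cl`. What sits on or next to the reacting atoms? You find a methoxy group on C5, a chlorine on C8, and a chain of three methylene carbons linking C2 to C1. The step drawn here, read from left to right, is an intramolecular Diels-Alder reaction. Two bonds form, C1-C2 and C8-C5. C3-C7 rises to a double bond, while C1-C3, C7-C8 and C2-C5 each drop to a single bond. In the product, `CO[C@@H]1[C@H]2CCC[C@H]2C=C[C@H]1Cl`, a five-membered ring is fused to a six-membered ring.

How high should the barrier be? The forecaster reasoned that the methoxy group would leave the dienophile electron rich and that the chlorine would be a weak perturbation. The forecaster assumed that no strong donor-acceptor match would bring the barrier much below that of a plain hydrocarbon cycloaddition. The forecaster thought the tether would hold the reacting ends near each other, but it expected some distortion in the transition structure as well. And the energy of the whole step? The forecaster judged that turning two pi bonds into two sigma bonds would make the reaction strongly exothermic. It reasoned that the pi bonds lost would carry no special stabilization.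

Now you need a convention: unless the sentence names something else, read every energy as electronic energy at ωB97M-V/def2-TZVP on geometries from B3LYP-D3(BJ)/def2-SVP in the gas phase and every barrier as measured from the reactant at its lowest located minimum. The calculation gives this step a barrier of 33.5 kcal/mol in electronic energy above the reactant at its lowest located minimum at ωB97M-V/def2-TZVP//B3LYP-D3(BJ)/def2-SVP in the gas phase. The blind forecast of 24.0 kcal/mol for the barrier in electronic energy above the reactant at its lowest located minimum at ωB97M-V/def2-TZVP//B3LYP-D3(BJ)/def2-SVP in the gas phase proved 9.5 kcal/mol too low.

But which barrier do you mean? Bring in the zero-point energy, and the step has a barrier of 34.0 kcal/mol in electronic energy with zero-point energy above the reactant at its lowest located minimum at ωB97M-V/def2-TZVP//B3LYP-D3(BJ)/def2-SVP in the gas phase. Next in line comes a barrier of 32.7 kcal/mol in enthalpy above the reactant at its lowest located minimum at ωB97M-V/def2-TZVP//B3LYP-D3(BJ)/def2-SVP in the gas phase. Turn to free energy, and you read a barrier of 37.3 kcal/mol in free energy (harmonic, 1 atm) above the reactant at its lowest located minimum at ωB97M-V/def2-TZVP//B3LYP-D3(BJ)/def2-SVP in the gas phase. Seen as a shift, going from electronic energy to free energy (harmonic, 1 atm) at B3LYP-D3(BJ)/def2-SVP in the gas phase raises the barrier, counted from the reactant at its lowest located minimum, by 3.8 kcal/mol. What of the low modes? Their treatment brings a barrier of 36.1 kcal/mol in free energy (low modes after Grimme, 1 atm) above the reactant at its lowest located minimum at ωB97M-V/def2-TZVP//B3LYP-D3(BJ)/def2-SVP in the gas phase.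

A standard state is the reference concentration of the dissolved species to which a free energy refers. With that choice the step has a barrier of 37.3 kcal/mol in free energy (harmonic, 1 M) above the reactant at its lowest located minimum at ωB97M-V/def2-TZVP//B3LYP-D3(BJ)/def2-SVP in the gas phase. Its partner is a barrier of 36.1 kcal/mol in free energy (low modes after Grimme, 1 M) above the reactant at its lowest located minimum at ωB97M-V/def2-TZVP//B3LYP-D3(BJ)/def2-SVP in the gas phase.

From where do you count? The path has a starting point of its own, and there you find a barrier of 31.0 kcal/mol in electronic energy above the minimum at the reactant end of the path at ωB97M-V/def2-TZVP//B3LYP-D3(BJ)/def2-SVP in the gas phase.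

Where does the step lead? The path ends with a reaction energy that comes to -36.3 kcal/mol in electronic energy between the minima at the two ends of the path at ωB97M-V/def2-TZVP//B3LYP-D3(BJ)/def2-SVP in the gas phase. The step also has a reaction energy that comes to -35.1 kcal/mol in electronic energy between the reactant and the product, each at its lowest located minimum at ωB97M-V/def2-TZVP//B3LYP-D3(BJ)/def2-SVP in the gas phase. The calculation also holds a reaction energy that comes to -31.5 kcal/mol in electronic energy between the minima at the two ends of the path at B3LYP-D3(BJ)/def2-SVP in the gas phase. The blind forecast of -35.0 kcal/mol for the reaction energy in electronic energy between the reactant and the product, each at its lowest located minimum at ωB97M-V/def2-TZVP//B3LYP-D3(BJ)/def2-SVP in the gas phase proved 0.1 kcal/mol too high, which counts as a hit.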